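`[Cu:2]<-1(<-[CH2:4]=[CH:5]1CSc1n2c(cnn1)c(C)nc2-c1ccccc1)(<-[C:3]1N(C=CN1C(C)C)C(C)C)[B:1]1OC(C)(C)C(O1)(C)C`

I begin with what stays the same on both sides: the pinacol ring on B1 and the phenyl-bearing fused heteroaryl sulfide on the arm at C5. Here is the step, a copper boryl alkene complex going to a copper alkyl: `[Cu:2]<-1(<-[CH2:4]=[CH:5]1CSc1n2c(cnn1)c(C)nc2-c1ccccc1)(<-[C:3]1N(C=CN1C(C)C)C(C)C)[B:1]1OC(C)(C)C(O1)(C)C>>[Cu:2](<-[C:3]1N(C=CN1C(C)C)C(C)C)[C@@H:5](CSc1n2c(-c3ccccc3)nc(c2cnn1)C)[CH2:4][B:1]1OC(C)(C)C(C)(O1)C`. In the starting complex Cu2 bears a diisopropyl imidazolylidene carbene. I look at the moving part. The step is the shift of a boryl group from copper to the end carbon of a bound alkene. In the drawing C4-B1 forms, and Cu2-B1 and Cu2-C4 break. The source of energies and coordinates is a neural network potential named OrbMol v2; OrbMol v2 approximates ωB97M-V/def2-TZVPD, and a small network trained at that level on like steps corrected both geometries and energies. The complex was treated as a singlet at all three points. The drawing set the direction of addition, the calculation did not choose it, and the direction that puts Cu2 on C4 is not covered here. No other reactive group of the molecule was examined.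

The forecaster had the drawing, the kind of step, the method and a note on the starting form, and no number. The forecaster judged the boryl group on B1 a strong donor with an empty orbital, primed to shift. It regarded the carbene on C3 as a firm spectator that pushed electron density through copper, and it reasoned that the alkene held only modestly on so electron-rich a metal, leaving little to pay back on the way to the saddle point. It expected C4, the least hindered carbon, to pass its pi density into the empty orbital on B1 while copper slid onto C5, and it judged the penalty from the pinacol ring small at a terminal methylene. It reasoned that the sulfanylmethyl group on C5 helped that carbon hold copper as an alkyl, and it expected the secondary carbon at copper to add a little to the barrier. It judged the step clearly downhill, trading a pi bond and a weak copper-boron bond for strong sigma bonds, with the alkene's lost hold and the secondary alkyl taken off the gain. It expected an early saddle point, with Cu2-B1 stretched only modestly.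

Now the lengths. Cu2-B1 passes from 2.03 Å at the start to 2.05 Å in the transition structure. For Cu2-B1 in the transition structure the forecast stood at 2.15 Å, 0.10 Å too long. At the start Cu2-C4 is 2.00 Å, at the saddle point 2.00 Å, at the end 2.97 Å. C5-C4 moves from 1.39 Å at the start to 1.48 Å at the saddle point and to 1.55 Å at the end. Cu2-C5 passes from 2.06 Å through 2.01 Å at the transition state to 1.98 Å. Cu2-C3 runs from 1.96 Å at the start to 1.90 Å at the transition state and to 1.93 Å at the end. At the end C4-B1 reads 1.56 Å. No length is given for C4-B1 in the transition structure, where the method is less sure.

The energies come last. Energies are gas-phase electronic energy, measured from the first minimum. I read the climb first: the step needs a 10.7 kcal/mol barrier. The barrier rests on a single initial conformer. For the barrier the forecast stood at 10.5 kcal/mol, 0.2 kcal/mol too low. The second minimum sits 25.7 kcal/mol below the first, which leaves 36.4 kcal/mol for the reverse step. The guess for end minus start, -24.0 kcal/mol, lay 1.7 kcal/mol too high.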